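`CCC(=O)[C:8]1=[CH:4][O:1][C:6]1(C)C>>CCC(=O)[C:8]([CH:4]=[O:1])=[C:6](C)C`

`C[C:6]1(C)[O:1][CH:4]=[C:8]1c1ccc(C#N)cc1>>C[C:6](C)=[C:8](c1ccc(C#N)cc1)[CH:4]=[O:1]`

Read from left to right, both reactions drawn here are of one class: each is a four-electron ring opening of a 2H-oxete.

The core is the same in both reactions: a four-membered ring of O1, C4, C8 and C6, with a double bond between C4 and C8, one hydrogen on C4 and two methyl groups on C6. O1 links C4 to C6, so each starting material is a cyclic enol ether. The ring opens by breaking O1-C6, and no bond forms between atoms that were apart. As drawn, O1-C4 rises to a double bond, C8-C6 rises to a double bond, and C4-C8 drops to a single bond. The one group that changes stands on C8. In the propanoyl member, C8 carries a propanoyl group, attached through its ketone carbon. In the 4-cyanophenyl member, C8 carries a benzene ring with a cyano group at the para position. C8 is neither end of the breaking bond; it is next to one, being directly bonded to C6. Both products are open-chain aldehydes, with C4 and O1 as the aldehyde group on C8 and with C8 double-bonded to C6, which keeps its two methyl groups. The propanoyl member's product also has a ketone on C8, and the 4-cyanophenyl member's product keeps its substituted benzene ring there.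

The numbers compared are barriers at B3LYP-D3(BJ)/def2-SVP in the gas phase; both members' barriers are counted from the reactant at its lowest located minimum; a gap is called only where it is larger than 1.0 kcal/mol; both kinds of energy are computed on one set of geometries, optimised at B3LYP-D3(BJ)/def2-SVP, with the harmonic frequencies from there; to get the zero-point-corrected energy, the harmonic vibrations' zero-point energy is added to the electronic energy.

The propanoyl member comes to a barrier of 19.7 kcal/mol in electronic energy, the 4-cyanophenyl member to one of 23.9 kcal/mol; the propanoyl member's is the lower by 4.2 kcal/mol.

In the zero-point-corrected energy the barrier is 17.9 kcal/mol for the propanoyl member and 22.0 kcal/mol for the 4-cyanophenyl member, a gap of 4.1 kcal/mol with the propanoyl member as the lower.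

Going from electronic energy to the zero-point-corrected energy, the barrier of the propanoyl member moves by -1.8 kcal/mol, that of the 4-cyanophenyl member by -1.9 kcal/mol; taken as the 4-cyanophenyl member's barrier less the propanoyl member's, the gap is +4.2 kcal/mol in electronic energy and +4.1 kcal/mol in the zero-point-corrected energy, a move of 0.1 kcal/mol.

Taking the counted pairs of the class together, 368 pairs of 264 reactions, by size, the median move is 1.8 kcal/mol for a barrier and 0.1 kcal/mol for a gap, and eight gaps of ten move by 0.3 kcal/mol or less; where the gap is called in electronic energy, in 296 pairs, the order holds in the zero-point-corrected energy in 291, turns in none and is too close to call in 5; this pair is among those counted.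

When a further pair of the class is taken up, take the gap in electronic energy as the estimate of the gap in the zero-point-corrected energy, usually to within 0.3 kcal/mol; the barriers themselves move at least twice as far: 1.8 kcal/mol in the median against 0.1 kcal/mol; how true the harmonic treatment is lies outside these numbers.

Worked on this pair: a move of 0.1 kcal/mol, within the allowance of 0.3 kcal/mol; the propanoyl member has the lower barrier in electronic energy and in the zero-point-corrected energy alike: the order holds.

How often such an estimate holds was counted on some computed cases of the class; for further cases it may hold less often.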